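`C[C:5](C)=[S+:6][O-:3].COC(=O)[C:1](SC)=[CH2:8]`

Which bonds have to be made and broken among C1, C5, C8, O3 and S6 in `C[C:5](C)=[S+:6][O-:3].COC(=O)[C:1](SC)=[CH2:8]>>COC(=O)[C@:1]1(SC)[C:5](C)(C)[S:6][O:3][CH2:8]1`, and what stands at these atoms?

The step drawn here, read from left to right, is a 1,3-dipolar cycloaddition of a sulfine (a thiocarbonyl oxide) to an alkene.

Two bonds have to be made: C5-C1 and O3-C8. On the sulfine side, C5-S6 drops to a single bond; on the alkene side, C1-C8 drops to a single bond. The sulfine `C[C:5](C)=[S+:6][O-:3]` is a chain of three atoms, C5, S6 and O3, with a formal positive charge on S6 and a formal negative charge on O3, and C5 carries two methyl groups. The alkene `[CH2:8]=[C:1](SC)C(=O)OC` has a methylene end at C8, and its other alkene carbon, C1, carries a methylthio group and a methoxycarbonyl group. The product `COC(=O)[C@@:1]1(SC)[CH2:8][O:3][S:6][C:5]1(C)C` is a single molecule with a saturated five-membered ring, which reads C1, C5, S6, O3, C8 and back to C1. It has no formal charges. In this ring, C1 bears four different groups and is a stereocentre, drawn as one configuration.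

Reaction energies are differences between the separate, relaxed molecules of the two sides; one set of geometries, optimised at B3LYP-D3(BJ)/def2-SVP, serves both levels; the energies are electronic, in the gas phase. This step's reaction energy reads -34.2 kcal/mol at B3LYP-D3(BJ)/def2-SVP and -15.3 kcal/mol at B3LYP-D3(BJ)/def2-TZVP; that is a shift of +18.9 kcal/mol. For this class (512 counted steps), the median shift is +18.3 kcal/mol and eight of ten fall between +17.3 kcal/mol and +19.8 kcal/mol; among those counted, this step lies inside that span. Given a further step of the class, the class's rule gives its reaction energy at B3LYP-D3(BJ)/def2-TZVP as the one at B3LYP-D3(BJ)/def2-SVP plus 18.3 kcal/mol, with a margin of 1.5 kcal/mol, that span's farthest reach from its median; that margin is on the change of level alone. Applied to this step, the rule turns -34.2 kcal/mol into -15.9 kcal/mol (plus 18.3 kcal/mol); the calculation at B3LYP-D3(BJ)/def2-TZVP has -15.3 kcal/mol; 0.6 kcal/mol apart, inside the margin. This step's reaction energy is better taken from ωB97M-V/def2-TZVP, which on the same geometries gives -26.2 kcal/mol.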